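The forecaster saw the two drawn structures, the list of bonds that change, the level of theory and the medium, and nothing that a calculation produces: no energy, no distance, no bond order. The reactant is `O[CH2:4][NH:8][CH:1]=[O:5]`, the product `[H]/[N:8]=[CH:1]/[O:5][CH2:4]O`. In the reactant the hydroxymethyl carbon C4 is bonded to the nitrogen N8, which carries one hydrogen and is joined to the formyl carbon C1; C1 in turn is doubly bonded to O5. In the product C4 sits on O5. Read off the drawings, C4-N8 breaks and C4-O5 forms, while C1-N8 rises to a double bond and C1-O5 drops to a single bond. The hydroxyl group stays on C4 throughout, and the hydrogen stays on N8. The migrating carbon has to be in contact with N8 and O5 while both are held by C1, so the reacting atoms C4, N8, C1 and O5 form a ring of four atoms at the transition state.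

From this the forecaster reasoned toward three things. For the barrier, the forecaster argued that a shift through four centres would be geometrically and electronically awkward. It reasoned further that the delocalisation of the amide unit would be given up on the way to the imino ether. Against that, the forecaster thought that a lone pair of the hydroxyl oxygen could donate into C4 as it turns positive, and that this should bring the barrier below that of a plain methyl migration. The forecaster concluded that the barrier should still lie out of thermal reach at ordinary temperature. For the position of the saddle point, the forecaster judged that the product should be the less stable isomer, so it expected a transition state on the product side. For the geometry, the forecaster pictured both partial bonds to C4 as stretched, and it expected the new bond to oxygen to be the shorter of the two.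

The geometry comes before the energy. The bond to be given up starts from a C4-N8 distance of 1.46 Å at the reactant end of the path, and the optimised saddle point has a C4-N8 distance of 2.38 Å at the transition state. The forecast of 2.05 Å for C4-N8 came out 0.33 Å too short. The new bond, which ends as a C4-O5 distance of 1.43 Å at the product end of the path, is found in the same structure with a C4-O5 distance of 2.16 Å at the transition state. For this second distance, the forecast of 1.95 Å for C4-O5 came out 0.21 Å too short.

How far the electronic reorganisation has come is a separate question from the distances, and it needs a definition: by bond order is meant the Wiberg bond order in the IAO basis, by charge the IAO charge, at B3LYP-D3(BJ)/def2-SVP. The two contacts of C4 show a bond order of 0.25 for C4-N8 at the transition state and a bond order of 0.31 for C4-O5. Within the formyl unit the calculation finds a bond order of 1.63 for C1-N8 and a bond order of 1.37 for C1-O5. Expressed as progress, C4-N8 stands at 75% of its change in bond order, whereas C4-O5 stands at 34% of its change in bond order. As for the sequence, along the path C4-O5 lags behind C4-N8, and along the path the bonds change in one stage. The charges tell where the electrons are at that point. The migrating carbon carries 0.07 e on C4 at the reactant end of the path and 0.13 e on C4 at the transition state. The nitrogen has -0.34 e on N8 at the reactant end of the path and -0.55 e on N8 at the transition state, the oxygen -0.48 e on O5 at the reactant end of the path and -0.53 e on O5 at the transition state. Over both bonds of C4, the two forming and breaking bonds have made 54% of their change in bond order on average. On where the saddle point lies along the path, the blind forecast that the transition state would be late does not hold: the saddle point is central.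

The energies remain, and they need a convention: unless something else is named, an energy here is an electronic energy at M06-2X/def2-TZVP on geometries from B3LYP-D3(BJ)/def2-SVP in the gas phase, and a barrier is counted from the minimum at the reactant end of the path. The imino ether lies at a reaction energy of 16.6 kcal/mol in electronic energy between the minima at the two ends of the path at M06-2X/def2-TZVP//B3LYP-D3(BJ)/def2-SVP in the gas phase. The height of the saddle point was evaluated with three functionals on one set of geometries. The functional of the geometry optimisation yields a barrier in electronic energy above the minimum at the reactant end of the path at B3LYP-D3(BJ)/def2-SVP in the gas phase that comes to 62.2 kcal/mol. A single-point evaluation leads to a barrier in electronic energy above the minimum at the reactant end of the path at ωB97M-V/def2-TZVP//B3LYP-D3(BJ)/def2-SVP in the gas phase that comes to 64.2 kcal/mol. The third evaluation has a barrier in electronic energy above the minimum at the reactant end of the path at M06-2X/def2-TZVP//B3LYP-D3(BJ)/def2-SVP in the gas phase that comes to 67.4 kcal/mol. The blind forecast of 41.0 kcal/mol for the barrier in electronic energy above the minimum at the reactant end of the path at M06-2X/def2-TZVP//B3LYP-D3(BJ)/def2-SVP in the gas phase came out 26.4 kcal/mol too low.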